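`C[N:7]([CH2:2][CH:3]=[CH2:9])[C:1](c1ccco1)=[CH2:8]`

Six atoms carry every change of this step: C1, N7, C2, C3, C9 and C8. In the reactant `C[N:7]([CH2:2][CH:3]=[CH2:9])[C:1](c1ccco1)=[CH2:8]` N7 holds the allyl group through C2 and the furyl-bearing C1, which is doubly bonded to the methylene end C8. The far end of the allyl group is C9.

What must happen to reach `C/[N:7]=[C:1](/c1ccco1)[CH2:8][CH2:9][CH:3]=[CH2:2]`? C8-C9 forms and N7-C2 breaks. C1-N7 rises to a double bond, and so does C2-C3. C8-C1 drops to a single bond, and so does C3-C9. The furan ring and the methyl group on N7 are drawn the same on both sides.

What shape does the saddle point take? There the reacting atoms form a ring of six atoms, a chair.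

How high is the barrier, and how does the number depend on the level named with it? The saddle point and the minima on both sides were optimised once, and every other level is a single point on those structures. The convention comes before any number: the level is B3LYP-D3(BJ)/def2-SVP in the gas phase and the energies are given in electronic energy, unless something else is named; a barrier is counted from the reactant at its lowest located minimum.

What does leaving out the dispersion term do, with one basis set and then with the other? In the calculation, going from B3LYP-D3(BJ)/def2-SVP to B3LYP/6-31G(d)//B3LYP-D3(BJ)/def2-SVP, in electronic energy in the gas phase, moves the barrier, counted from the reactant at its lowest located minimum, by 0.8 kcal/mol, which counts as about the same. With the basis set kept, going from B3LYP-D3(BJ)/def2-SVP to B3LYP/def2-SVP//B3LYP-D3(BJ)/def2-SVP, in electronic energy in the gas phase, raises the barrier, counted from the reactant at its lowest located minimum, by 2.0 kcal/mol.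

What of the two levels built on the second functional? For this saddle point, going from B3LYP-D3(BJ)/def2-SVP to PBE0-D3(BJ)/def2-SVP//B3LYP-D3(BJ)/def2-SVP, in electronic energy in the gas phase, raises the barrier, counted from the reactant at its lowest located minimum, by 1.1 kcal/mol. With the triple-zeta basis set, going from B3LYP-D3(BJ)/def2-SVP to PBE0-D3(BJ)/def2-TZVP//B3LYP-D3(BJ)/def2-SVP, in electronic energy in the gas phase, moves the barrier, counted from the reactant at its lowest located minimum, by 0.2 kcal/mol, which counts as about the same.

Which barriers stand behind these shifts? The answer for this chair is that, keeping the structures of the saddle point and of the minima on both sides as B3LYP-D3(BJ)/def2-SVP gave them, the barrier in electronic energy above the reactant at its lowest located minimum in the gas phase is 31.9 kcal/mol at B3LYP-D3(BJ)/def2-SVP, 31.0 kcal/mol at B3LYP/6-31G(d), 33.8 kcal/mol at B3LYP/def2-SVP, 33.0 kcal/mol at PBE0-D3(BJ)/def2-SVP and 31.7 kcal/mol at PBE0-D3(BJ)/def2-TZVP.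

Where does the product lie? The geometry's own level yields a reaction energy in electronic energy between the separate, relaxed molecules of the two sides at B3LYP-D3(BJ)/def2-SVP in the gas phase that comes to -7.0 kcal/mol. The single points give a reaction energy in electronic energy between the separate, relaxed molecules of the two sides at B3LYP/6-31G(d)//B3LYP-D3(BJ)/def2-SVP in the gas phase that comes to -10.4 kcal/mol, then a reaction energy in electronic energy between the separate, relaxed molecules of the two sides at B3LYP/def2-SVP//B3LYP-D3(BJ)/def2-SVP in the gas phase that comes to -8.2 kcal/mol. The remaining pair comes out as a reaction energy in electronic energy between the separate, relaxed molecules of the two sides at PBE0-D3(BJ)/def2-SVP//B3LYP-D3(BJ)/def2-SVP in the gas phase that comes to -7.1 kcal/mol and a reaction energy in electronic energy between the separate, relaxed molecules of the two sides at PBE0-D3(BJ)/def2-TZVP//B3LYP-D3(BJ)/def2-SVP in the gas phase that comes to -7.7 kcal/mol.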